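Exam question: how high is the barrier of the step below, and how far does that number differ from level to level when all the geometries come from one optimisation?

The step as drawn is `C=C/[C:1](CC(=O)OC)=[CH:4]\[CH:3]=[CH:6]/[CH3:8]>>C=C[C@@H:1](CC(=O)OC)/[CH:4]=[CH:3]\[CH:6]=[CH2:8]`. On the left, C1 carries a vinyl group and a methylene group bearing the methyl ester, and C1 is double-bonded to C4. From C4 the chain runs through C3, double-bonded to C6, to C8, a methyl carbon that holds H8. On the right, the former H8 sits on C1, the vinyl group and the ester arm are still there, and C8 has become a methylene end. So H8-C8 breaks and H8-C1 forms. In the same step C4-C1 drops to a single bond, C3-C4 rises to a double bond, C6-C3 drops to a single bond and C8-C6 rises to a double bond. As drawn, from left to right, this step is a [1,5]-sigmatropic hydrogen shift.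

The saddle point of this step and the minima on both sides were optimised at B3LYP-D3(BJ)/def2-SVP in gas phase, and every other level in this answer is a single point on those geometries. What barrier does the geometry's own level give? What do the other levels give for the same saddle point? What are the reaction energies? And how large is each shift against the geometry's own level?

Energies are given in electronic energy at B3LYP-D3(BJ)/def2-SVP in the gas phase and a barrier is counted from the reactant at its lowest located minimum, unless something else is named. H8 passes from C8 to C1 over a barrier of 41.6 kcal/mol in electronic energy above the reactant at its lowest located minimum at B3LYP-D3(BJ)/def2-SVP in the gas phase.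

Now the single points, in the order of their names. They start with a barrier of 44.6 kcal/mol in electronic energy above the reactant at its lowest located minimum at B3LYP/def2-SVP//B3LYP-D3(BJ)/def2-SVP in the gas phase. Next comes a barrier of 43.8 kcal/mol in electronic energy above the reactant at its lowest located minimum at M06-2X/6-31G(d)//B3LYP-D3(BJ)/def2-SVP in the gas phase. The same saddle point then shows a barrier of 43.2 kcal/mol in electronic energy above the reactant at its lowest located minimum at M06-2X/6-311+G(d,p)//B3LYP-D3(BJ)/def2-SVP in the gas phase. The following single point has a barrier of 42.3 kcal/mol in electronic energy above the reactant at its lowest located minimum at ωB97X-D/def2-SVP//B3LYP-D3(BJ)/def2-SVP in the gas phase. The last of them yields a barrier of 43.6 kcal/mol in electronic energy above the reactant at its lowest located minimum at ωB97M-V/def2-TZVP//B3LYP-D3(BJ)/def2-SVP in the gas phase.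

Now the two ends of the step, with the levels in the same order. The optimised structures have an 8.4 kcal/mol reaction energy in electronic energy between the reactant and the product, each at its lowest located minimum at B3LYP-D3(BJ)/def2-SVP in the gas phase. The single points open with a 9.4 kcal/mol reaction energy in electronic energy between the reactant and the product, each at its lowest located minimum at B3LYP/def2-SVP//B3LYP-D3(BJ)/def2-SVP in the gas phase. They continue with a 7.1 kcal/mol reaction energy in electronic energy between the reactant and the product, each at its lowest located minimum at M06-2X/6-31G(d)//B3LYP-D3(BJ)/def2-SVP in the gas phase. Next stands a 5.4 kcal/mol reaction energy in electronic energy between the reactant and the product, each at its lowest located minimum at M06-2X/6-311+G(d,p)//B3LYP-D3(BJ)/def2-SVP in the gas phase. Then comes a 6.5 kcal/mol reaction energy in electronic energy between the reactant and the product, each at its lowest located minimum at ωB97X-D/def2-SVP//B3LYP-D3(BJ)/def2-SVP in the gas phase. The series closes with a 5.0 kcal/mol reaction energy in electronic energy between the reactant and the product, each at its lowest located minimum at ωB97M-V/def2-TZVP//B3LYP-D3(BJ)/def2-SVP in the gas phase.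

There remain the shifts of the barrier. At B3LYP-D3(BJ)/def2-SVP, in electronic energy, the D3(BJ) dispersion term lowers the barrier, counted from the reactant at its lowest located minimum, by 3.0 kcal/mol. Taking the single points in their order, set against B3LYP-D3(BJ)/def2-SVP, M06-2X/6-31G(d)//B3LYP-D3(BJ)/def2-SVP raises the barrier, counted from the reactant at its lowest located minimum, by 2.2 kcal/mol; both barriers are in electronic energy in the gas phase. Next, set against B3LYP-D3(BJ)/def2-SVP, M06-2X/6-311+G(d,p)//B3LYP-D3(BJ)/def2-SVP raises the barrier, counted from the reactant at its lowest located minimum, by 1.6 kcal/mol; both barriers are in electronic energy in the gas phase. Then, set against B3LYP-D3(BJ)/def2-SVP, ωB97X-D/def2-SVP//B3LYP-D3(BJ)/def2-SVP moves the barrier, counted from the reactant at its lowest located minimum, by 0.7 kcal/mol: the two values count as about the same; both barriers are in electronic energy in the gas phase. Finally, set against B3LYP-D3(BJ)/def2-SVP, ωB97M-V/def2-TZVP//B3LYP-D3(BJ)/def2-SVP raises the barrier, counted from the reactant at its lowest located minimum, by 2.0 kcal/mol; both barriers are in electronic energy in the gas phase.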